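`O=[C:4]1[CH2:7]/[C:5](=C/c2ccncc2)[O:8]1>>O=[C:4]=[O:8].C(c1ccncc1)=[C:5]=[CH2:7]`

`O=[C:4]1[CH2:7]/[C:5](=C/c2ncco2)[O:8]1>>O=[C:4]=[O:8].C(c1ncco1)=[C:5]=[CH2:7]`

The two reactions drawn here belong to one class: read from left to right, each is a loss of carbon dioxide from a 4-alkylidene beta-lactone to an allene.

Both reactions start from the same four-membered lactone ring. In it, the carbonyl carbon C4 is bonded to the methylene carbon C7 and to the ring oxygen O8, and C5 completes the ring between C7 and O8. C5 also carries an exocyclic double bond to a carbon bearing one hydrogen and one ring substituent. In both reactions, C7-C4 and O8-C5 break, and no bond forms between atoms that were apart. C7-C5 rises to a double bond, and C4-O8 rises to a double bond.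

The one group that is changed is the substituent on the exocyclic carbon. The 4-pyridyl member has there a six-membered ring with one nitrogen, attached through the carbon para to that nitrogen. The oxazol-2-yl member has a five-membered ring with one nitrogen and one oxygen, attached through the carbon between them. In each member the group stands next to C5, on a carbon whose drawn bonds stay as they are. The products are carbon dioxide, built from C4, its carbonyl oxygen and O8, and an allene, in which C5 is doubly bonded to the methylene carbon C7 and to the carbon bearing the group.

The two barriers have the same kind of zero: the reactant at its lowest located minimum; one set of geometries, from B3LYP-D3(BJ)/def2-SVP, serves both kinds of energy, and the harmonic frequencies come from there too; a gap is called only where it is larger than 1.0 kcal/mol; every barrier below is computed at B3LYP-D3(BJ)/def2-SVP in the gas phase; the free energies are for 298.15 K, each molecule taken as an ideal gas at 1 atm.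

In electronic energy, the 4-pyridyl member has a barrier of 49.3 kcal/mol and the oxazol-2-yl member one of 51.7 kcal/mol; the gap is 2.4 kcal/mol, and the lower barrier is the 4-pyridyl member's.

The 4-pyridyl member comes to a barrier of 44.9 kcal/mol in free energy, the oxazol-2-yl member to one of 47.1 kcal/mol: the two lie 2.2 kcal/mol apart, and the 4-pyridyl member has the lower barrier.

With the change of the kind of energy the 4-pyridyl member's barrier moves by -4.4 kcal/mol and the oxazol-2-yl member's by -4.6 kcal/mol; the gap, the oxazol-2-yl member's barrier less the 4-pyridyl member's, goes from +2.4 kcal/mol to +2.2 kcal/mol: a move of 0.2 kcal/mol.

Across 59 counted pairs of 50 reactions in this class, the median size of a barrier's move is 4.0 kcal/mol, that of a gap's move 0.6 kcal/mol; 0.8 kcal/mol or less is the move of eight gaps in ten; counted over the 42 pairs whose gap is called in electronic energy: the same order in free energy in 38, the other order in none, too close to call in 4; the count takes in this pair too.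

Should a further pair of this class come up, the estimate of the gap in free energy is the gap in electronic energy, to within 0.8 kcal/mol in eight cases of ten; the barriers themselves move at least twice as far: 4.0 kcal/mol in the median against 0.6 kcal/mol; none of these numbers says how accurate the harmonic treatment is.

The gap of this pair moves by 0.2 kcal/mol, which lies within the 0.8 kcal/mol that covers eight cases of ten; the pair's order holds: the 4-pyridyl member has the lower barrier in electronic energy and in free energy.

How often such an estimate holds was counted on some computed cases of the class; for further cases it may hold less often.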